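Let us put the two structures on the board, `N=[C:9]=[N:3][CH:8](O)[CH:2]=O` on the left and `[H]/N=[C:9](\[N:3]=[CH:8]/O)[CH:2]=O` on the right, and begin where the forecaster began. The forecaster thought of this as a shift of the formyl group from one carbon to another across a nitrogen. That much we can read off the drawings ourselves. C2 is the aldehyde carbon. In the reactant it is attached to C8, the carbon that also carries the hydroxyl group. In the product it is attached to C9, the central carbon of the cumulated unit. N3 is bonded to both C8 and C9 on either side of the arrow. The C8-C2 bond breaks, and the C9-C2 bond forms. The reacting atoms C2, C8, N3 and C9 make a ring of four atoms at the saddle point.

Now the reasoning toward the numbers. The forecaster pictured C2 swinging over the nitrogen bridge while partly bonded to each end. It reasoned that the lone pair of the hydroxyl group would help C8 to let the formyl carbon go. To the forecaster, C9 should be a willing receiver of the migrating carbon. The forecaster argued that cutting a carbon-carbon single bond inside so small a cycle would still be costly. It expected a barrier beyond reach at room temperature, though one that it would not call extreme. On the geometry, the forecaster reasoned that the migrating carbon should sit at almost equal distance from its old and its new partner. It also thought the overall change would be moderately downhill, and from both points it expected a central transition state. For the two distances, the forecaster guessed a stretched breaking bond and expected the forming bond to be slightly the longer of the pair.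

We turn to what the calculation has, beginning with geometry. We start with the bond that the formyl carbon leaves, and the optimised reactant has C8-C2 at 1.53 Å at the reactant end of the path. At the saddle point we find C8-C2 at 2.05 Å at the transition state. On this breaking bond, the forecast of 2.02 Å for C8-C2 was 0.03 Å too short, which counts as a hit. Next we look at the new contact, where the same structure shows C9-C2 at 2.01 Å. The forecast of 2.10 Å for C9-C2 was 0.09 Å too long, which counts as a hit. Once the migration is over, the product minimum has C9-C2 at 1.52 Å at the product end of the path. The motion across the saddle point is marked by a single imaginary frequency of 1045i cm-1.

How far have the two bonds come at that point? We need a convention before we answer: the bond orders are of Wiberg's kind, in the IAO basis and the charges are IAO charges, at B3LYP-D3(BJ)/def2-SVP. With that settled, C8-C2 stands at 60% of its change in bond order at the transition state, and C9-C2 stands at 36% of its change in bond order. For the pair as a whole, the two forming and breaking bonds have made 48% of their change in bond order on average. As to where the saddle point lies along the path, the blind forecast that the transition state would be central holds: this is a central transition state.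

The energies are left, and these too need a convention on the board. We write it out once: unless something else is named, an energy here is an electronic energy at M06-2X/def2-TZVP on geometries from B3LYP-D3(BJ)/def2-SVP in the gas phase, and a barrier is counted from the minimum at the reactant end of the path. For the balance between the two ends, the computed profile shows a reaction energy of -5.6 kcal/mol in electronic energy between the minima at the two ends of the path at M06-2X/def2-TZVP//B3LYP-D3(BJ)/def2-SVP in the gas phase. How high is the climb in between? For the formyl shift through the ring of four atoms we obtain a barrier in electronic energy above the minimum at the reactant end of the path at M06-2X/def2-TZVP//B3LYP-D3(BJ)/def2-SVP in the gas phase that comes to 74.1 kcal/mol. Concerning that height, the blind forecast of 32.0 kcal/mol for the barrier in electronic energy above the minimum at the reactant end of the path at M06-2X/def2-TZVP//B3LYP-D3(BJ)/def2-SVP in the gas phase was 42.1 kcal/mol too low.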